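Bonds to make in `C/[N+:4]([CH2-:9])=[CH:3]/C.CC[C:2]#[C:6]C>>CC[C:2]1=[C:6](C)[CH2:9][N:4](C)[C@@H:3]1C`: C3-C2 and C9-C6. Nothing breaks as drawn. C3-N4 drops to a single bond, and C2-C6 stands triple on the left and double on the right. In the product, C3 and N4 each still carry their methyl group, C2 keeps the ethyl group and C6 the other methyl group. The two new bonds tie C2, C6, C9, N4 and C3 into a ring of five atoms.

As drawn, from left to right, this step is a 1,3-dipolar cycloaddition of an azomethine ylide to an alkyne.

At the saddle point the reacting atoms form a ring of five atoms. That saddle point and the minima on both sides were optimised at B3LYP-D3(BJ)/def2-SVP, and every other level below is a single point on those structures. Two questions for later me: how high is this barrier, and how far does the number differ from level to level?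

Unless something else is named, barriers are counted from the separated molecules and given in electronic energy, in the gas phase, at B3LYP-D3(BJ)/def2-SVP. The reference for everything below is a barrier of 2.1 kcal/mol at B3LYP-D3(BJ)/def2-SVP in the gas phase, in electronic energy, above the separated molecules. Now the other levels, functionals and basis sets in turn, starting in the same basis set. First comes a barrier of 11.0 kcal/mol at B3LYP/def2-SVP//B3LYP-D3(BJ)/def2-SVP in the gas phase, in electronic energy, above the separated molecules. Then a second basis set, where the calculation has a barrier of 0.4 kcal/mol at B3LYP-D3(BJ)/6-31G(d)//B3LYP-D3(BJ)/def2-SVP in the gas phase, in electronic energy, above the separated molecules, next to a barrier of 6.6 kcal/mol at B3LYP-D3(BJ)/6-31G(d)//B3LYP-D3(BJ)/def2-SVP in the gas phase, in electronic energy, above the complex of the two partners. Keep basis-set superposition in mind: with a double-zeta basis, partners that sit close use each other's basis functions, so the complex and the saddle point both come out a few kcal/mol too low relative to the separated molecules. On to a third basis set, which stays in use for the remaining levels. Here the step has a barrier of 5.4 kcal/mol at B3LYP-D3(BJ)/def2-TZVP//B3LYP-D3(BJ)/def2-SVP in the gas phase, in electronic energy, above the separated molecules. A further functional in that basis set brings a barrier of 5.6 kcal/mol at M06-2X/def2-TZVP//B3LYP-D3(BJ)/def2-SVP in the gas phase, in electronic energy, above the separated molecules. The last level on my sheet of notes has a barrier of 4.9 kcal/mol at ωB97M-V/def2-TZVP//B3LYP-D3(BJ)/def2-SVP in the gas phase, in electronic energy, above the separated molecules.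

What about the energy between the two sides of the step? Same structures, same order of levels. The reference here is a -81.1 kcal/mol reaction energy at B3LYP-D3(BJ)/def2-SVP in the gas phase, in electronic energy, between the separate, relaxed molecules of the two sides. The next two entries are a -72.3 kcal/mol reaction energy at B3LYP/def2-SVP//B3LYP-D3(BJ)/def2-SVP in the gas phase, in electronic energy, between the separate, relaxed molecules of the two sides and a -84.7 kcal/mol reaction energy at B3LYP-D3(BJ)/6-31G(d)//B3LYP-D3(BJ)/def2-SVP in the gas phase, in electronic energy, between the separate, relaxed molecules of the two sides. The third basis set comes with a -73.3 kcal/mol reaction energy at B3LYP-D3(BJ)/def2-TZVP//B3LYP-D3(BJ)/def2-SVP in the gas phase, in electronic energy, between the separate, relaxed molecules of the two sides. The two further functionals there have a -77.5 kcal/mol reaction energy at M06-2X/def2-TZVP//B3LYP-D3(BJ)/def2-SVP in the gas phase, in electronic energy, between the separate, relaxed molecules of the two sides and a -83.2 kcal/mol reaction energy at ωB97M-V/def2-TZVP//B3LYP-D3(BJ)/def2-SVP in the gas phase, in electronic energy, between the separate, relaxed molecules of the two sides.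

Back to the barrier, each level now set against the level of the geometry, in the same order. Staying in the one basis set, from B3LYP-D3(BJ)/def2-SVP to B3LYP/def2-SVP//B3LYP-D3(BJ)/def2-SVP the barrier, counted from the separated molecules, rises by 8.9 kcal/mol; both barriers are in electronic energy in the gas phase. For the second basis set, from B3LYP-D3(BJ)/def2-SVP to B3LYP-D3(BJ)/6-31G(d)//B3LYP-D3(BJ)/def2-SVP the barrier, counted from the separated molecules, falls by 1.7 kcal/mol; both barriers are in electronic energy in the gas phase. For the third, from B3LYP-D3(BJ)/def2-SVP to B3LYP-D3(BJ)/def2-TZVP//B3LYP-D3(BJ)/def2-SVP the barrier, counted from the separated molecules, rises by 3.3 kcal/mol; both barriers are in electronic energy in the gas phase. Then the two further functionals. With the first of them, from B3LYP-D3(BJ)/def2-SVP to M06-2X/def2-TZVP//B3LYP-D3(BJ)/def2-SVP the barrier, counted from the separated molecules, rises by 3.5 kcal/mol; both barriers are in electronic energy in the gas phase. And with the other, from B3LYP-D3(BJ)/def2-SVP to ωB97M-V/def2-TZVP//B3LYP-D3(BJ)/def2-SVP the barrier, counted from the separated molecules, rises by 2.8 kcal/mol; both barriers are in electronic energy in the gas phase.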